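`CC[B:9](CC)[CH2:3]/[CH:7]=[CH:2]/COC`

On the left of this drawing, boron B9 carries two ethyl groups and the methylene carbon C3, while C2, at the other end of the three-carbon chain, carries one hydrogen and a methoxymethyl group: `CC[B:9](CC)[CH2:3]/[CH:7]=[CH:2]/COC>>CC[B:9](CC)[C@@H:2](COC)[CH:7]=[CH2:3]`. As drawn, from left to right, this step is a 1,3-borotropic shift of an allylboron compound.

The reactant is a neutral, open-chain molecule. B9 is bonded to three carbons, the two ethyl carbons and C3. C3 is joined by a single bond to C7, and C7 by a double bond to C2, drawn trans. The oxygen of the methoxymethyl group stands one carbon away from C2 and has a methyl group as its other partner.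

The product is an open-chain isomer of the reactant. B9-C2 is the new bond on the product side, and B9-C3 is lost. C3-C7 rises to a double bond, and C7-C2 drops to a single bond. C7 and C3 make up a vinyl group, with C3 as its methylene end. In the product, C2 has four different partners: boron, C7, the methoxymethyl carbon and hydrogen. That carbon is a stereocentre, and the drawing gives one configuration.

By reaction energy is meant the difference between the reactant and the product, each at its lowest located minimum; the two levels differ in how the energy is computed, not in the structures: the geometries are those of B3LYP-D3(BJ)/def2-SVP; all energies are electronic energies in the gas phase. For this step the calculation gives a reaction energy of 2.5 kcal/mol at B3LYP/def2-SVP and of 0.5 kcal/mol at B3LYP-D3(BJ)/def2-SVP; the shift is -2.0 kcal/mol. Among the 211 steps counted for this class, the shift has its median at -1.9 kcal/mol; -2.9 kcal/mol to -0.8 kcal/mol holds eight of ten; among those counted, this step lies inside that span. Given a further step of the class, the reaction energy at B3LYP-D3(BJ)/def2-SVP is estimated as the one at B3LYP/def2-SVP less 1.9 kcal/mol, give or take 1.1 kcal/mol, that span's farthest reach from its median; such a margin covers the move from one level to the other and says nothing of the error left at the second. On this step: 2.5 kcal/mol less 1.9 kcal/mol gives 0.6 kcal/mol; at B3LYP-D3(BJ)/def2-SVP the calculation gives 0.5 kcal/mol; the difference, 0.1 kcal/mol, is inside the margin.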